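`[CH:5]#[N+:7][O-:9].C[C:3](c1ncco1)=[O:1]>>C[C@:3]1(c2ncco2)[O:9][N:7]=[CH:5][O:1]1`

`C=C[C:5]#[N+:7][O-:9].C[C:3](c1ncco1)=[O:1]>>C=C[C:5]1=[N:7][O:9][C@@:3](C)(c2ncco2)[O:1]1`

The pair shown is made of two reactions of a single class: each time, from left to right as drawn, a 1,3-dipolar cycloaddition of a nitrile oxide to a carbonyl group.

Same in both: the ketone on the left-hand side, with C3 double-bonded to O1 and a methyl group and an oxazole ring on C3. Beside it stands the nitrile oxide, with C5 triple-bonded to N7, a formal plus on N7 and a formal minus on O9. The right-hand side of each reaction is one molecule holding a new ring of five atoms, going round as O1, C3, O9, N7, C5, and it carries no formal charges.

Two bonds are new on the right: C5-O1 and O9-C3. No pair of bonded atoms comes apart, but multiple bonds are gone: O1-C3 drops to a single bond, and C5-N7, triple on the left, is double on the right.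

The one changed group sits on C5. The hydrogen member has a hydrogen atom there, the vinyl member a vinyl group. On the left-hand side the group is bonded directly to C5, an atom whose bonds change. On the right-hand side it is still on C5, now a ring atom, and the group itself stands outside the ring, with C5 between it and both O1 and N7.

The four reaction energies are computed at B3LYP-D3(BJ)/def2-SVP for the gas phase; lower means more negative or less positive, and a lower member is named only where the two differ by more than 1.0 kcal/mol; the structures of reactants and products were optimised once, at B3LYP-D3(BJ)/def2-SVP, and their harmonic frequencies come from that level too; a reaction energy is, for both members, the difference between the separate, relaxed molecules of the two sides, left-hand side subtracted from right-hand side; a molecule's zero-point-corrected energy takes in, beside the electronic energy, the energy that its harmonic vibrations keep at absolute zero.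

Taken in electronic energy, the reaction energy is -28.0 kcal/mol in the hydrogen member's case and -29.9 kcal/mol in the vinyl member's: the vinyl member is lower in reaction energy by 1.9 kcal/mol.

The reaction energies in the zero-point-corrected energy are -23.5 kcal/mol (the hydrogen member) and -26.5 kcal/mol (the vinyl member); the two differ by 3.0 kcal/mol, with the vinyl member the lower.

The difference, the vinyl member's reaction energy less the hydrogen member's, is what a formal exchange would cost or give: the vinyl member's reaction forwards together with the hydrogen member's backwards.

The hydrogen member's reaction energy shifts by +4.5 kcal/mol between electronic energy and the zero-point-corrected energy; the vinyl member's shifts by +3.4 kcal/mol; with its sign, the difference is -1.9 kcal/mol before and -3.0 kcal/mol after the change, 1.1 kcal/mol apart.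

For 42 counted pairs from 42 reactions of the class, 1.2 kcal/mol is the median size of a difference's change, 4.4 kcal/mol that of a reaction energy's shift; in eight pairs out of ten the change is 1.5 kcal/mol or less; for the 40 pairs that can be ranked in electronic energy, the ranking in the zero-point-corrected energy is the same in 40, reversed in none and too close to call in none; the pairs counted for the class include this pair.

For one more pair from the class, no correction is applied: the difference in electronic energy is taken over in the zero-point-corrected energy, and eight times out of ten that misses by 1.5 kcal/mol or less; in 40 of the 40 ranked pairs the lower member stays the same; a difference changes by 1.2 kcal/mol in the median, a reaction energy on its own shifts by 4.4 kcal/mol: at least twice as much; whether the harmonic treatment is right in itself, these counts do not say.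

For this pair the rule is off by 1.1 kcal/mol, a miss within the 1.5 kcal/mol that covers eight pairs in ten; and the vinyl member keeps the lower reaction energy from electronic energy to the zero-point-corrected energy.

How often such an estimate holds was counted on some computed cases of the class; for further cases it may hold less often.

On the same geometries the more reliable ωB97M-V/def2-TZVP gives electronic reaction energies of -35.8 kcal/mol for the hydrogen member and -38.4 kcal/mol for the vinyl member.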